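`C1CC[Se:5]C1.Clc1ccc([C:7](=[O:4])[O:3][OH:9])cc1`

Start with the drawing, since that is what a bench chemist has in hand. The selenide is a five-membered ring. Se5 carries only carbon, a ring methylene group on each side, and no other group. In the peracid, C7 carries a benzene ring with a chlorine para to it, the carbonyl oxygen O4, and O3. O3 is joined to O9, and O9 carries H9, so the peroxide link is O3 to O9 with the hydrogen on the outer oxygen.

The reaction as drawn is `C1CC[Se:5]C1.Clc1ccc([C:7](=[O:4])[O:3][OH:9])cc1>>C1CC[Se:5](=[O:9])C1.Clc1ccc([C:7]([OH:4])=[O:3])cc1`.

As drawn, from left to right, this step is an oxidation of a selenide to the selenoxide by a peracid.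

Read across the arrow, Se5-O9 forms and H9-O4 forms, while O9-H9 breaks and O9-O3 breaks. O3-C7 rises to a double bond and C7-O4 drops to a single bond. In the acid as drawn, the former H9 sits on O4 and O3 is the carbonyl oxygen, so the two oxygens on C7 have swapped roles. The selenoxide has O9 on Se5, drawn with a double bond.

Now for the calculation. The setting, unless another is named: electronic energy, B3LYP-D3(BJ)/def2-SVP, the gas phase; a barrier is measured from the complex of the two partners. The bond orders are of Wiberg's kind, in the IAO basis. The path runs in one stage.

Where on that path does the transition state lie? The transition state is reached at 31% of the stretch of the path in which the bonds change.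

How high is it? The calculation puts the climb at a barrier above the complex of the two partners, in electronic energy at B3LYP-D3(BJ)/def2-SVP in the gas phase that comes to 9.8 kcal/mol. Beside that stands a barrier above the complex of the two partners, in electronic energy at ωB97M-V/def2-TZVP//B3LYP-D3(BJ)/def2-SVP in the gas phase that comes to 16.0 kcal/mol.

How far have the bonds come at that point? Early or late is judged here by the bond orders: on average the four forming and breaking bonds have come 21% of their way at the transition state (early under 40%, late over 60%), which makes it early; the place on the way, in per cent of the stretch, is a second measure.

Which of the bonds on O9 are further along there? O9-O3 is further along than O9-H9 at the transition state, and at the transition state, O9-H9 is less advanced than Se5-O9.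

Do the bonds change together or one after the other? Along the path O9-O3 changes before O9-H9, and along the path Se5-O9 changes before O9-H9. Along the path H9-O4 and O9-H9 change together.

Past the transition state, watch Se5-O9 and O9-O3, the two bonds at the selenium end of the peroxide link. 49% into the stretch of the path in which the bonds change, the electronic energy at B3LYP-D3(BJ)/def2-SVP in the gas phase stands at 8.1 kcal/mol above the complex of the two partners; Se5-O9 is 2.17 Å long (bond order 0.57), H9-O4 is 1.73 Å long (0.13), O9-H9 is 1.01 Å long (0.73), O9-O3 is 1.94 Å long (0.38).

Now look at H9-O4 and O9-H9, the two bonds that carry the hydrogen across to O4. 100% into that stretch the energy stands at -14.0 kcal/mol; Se5-O9 is 1.76 Å long (bond order 1.05), H9-O4 is 1.12 Å long (0.59), O9-H9 is 1.45 Å long (0.27), O9-O3 is 2.37 Å long (0.03). From the point at 100% of that stretch the energy has 24.8 kcal/mol yet to fall to the minimum at the product end of the path. The calculation gives a reaction energy of -38.8 kcal/mol between the minima at the two ends of the path, in electronic energy at B3LYP-D3(BJ)/def2-SVP in the gas phase.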